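`COC(=O)C[C@@:1]1([Cl:5])[N:3]=[N:2]1`

C1-N3 and C1-N2 are the two bonds that must break in `COC(=O)C[C@@:1]1([Cl:5])[N:3]=[N:2]1>>COC(=O)C[C:1][Cl:5].[N:3]#[N:2]`, and the drawing shows none that forms. The step drawn here, read from left to right, is a loss of dinitrogen from a diazirine to a carbene. The reactant `COC(=O)C[C:1]1([Cl:5])[N:3]=[N:2]1` is a three-membered ring with a nitrogen-nitrogen double bond. Its ring carbon, C1, carries a chlorine atom and a methylene group tied to the ester group. Each of the two breaking bonds joins C1 to a ring nitrogen. On the product side, N3-N2 becomes the triple bond of `[N:3]#[N:2]`, and C1 in `COC(=O)C[C:1][Cl:5]` keeps two neighbours, Cl5 and the methylene carbon. The optimised ring has a C1-N3 distance of 1.45 Å at the reactant end of the path and a C1-N2 distance of 1.45 Å. Do both bonds stretch equally on the way to the saddle point, and where between reactant and carbene does that point lie?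

The saddle point has C1-N3 at 1.76 Å and C1-N2 at 2.07 Å at the transition state. How is the motion across it shared between the two bonds? This structure has a single imaginary frequency of 501i cm-1. Within that motion, C1-N3 makes up 43% of the stretching of the two breaking bonds in the imaginary mode, and C1-N2 makes up 57% of the stretching of the two breaking bonds in the imaginary mode. To follow the bonding as well as the distances, note that bond orders are Wiberg bond orders in the IAO basis and charges are IAO charges, at B3LYP-D3(BJ)/def2-SVP. In these terms, the bond order of C1-N3 at the transition state, 0.63, is larger than that of C1-N2, 0.50. C1-N3 has made 34% of its change in bond order at the transition state, and C1-N2 has made 48% of its change in bond order. The two breaking bonds have made 41% of their change in bond order on average. The bonds beside them show an N3-N2 bond order of 2.40 and a C1-Cl5 bond order of 1.17. What happens to the charge on the carbon as the ring opens? The calculation places C1 with a charge of 0.16 e at the reactant end of the path and C1 with a charge of -0.05 e at the transition state. Where on the path does this structure stand? The transition state is central. The path has a single stage.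

How high is this saddle point, and where does the step end? For the energies, barriers are counted from the reactant at its lowest located minimum; unless something else is named they are given in free energy (harmonic, 1 atm), in the gas phase, at ωB97M-V/def2-TZVP//B3LYP-D3(BJ)/def2-SVP. The calculation gives a barrier of 33.2 kcal/mol in free energy (harmonic, 1 atm) above the reactant at its lowest located minimum at ωB97M-V/def2-TZVP//B3LYP-D3(BJ)/def2-SVP in the gas phase. The step closes with a reaction energy in free energy (harmonic, 1 atm) between the separate, relaxed molecules of the two sides at ωB97M-V/def2-TZVP//B3LYP-D3(BJ)/def2-SVP in the gas phase that comes to -6.0 kcal/mol.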